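Two bonds must form in `[CH:2]#[N+:8][NH-:6].C/[N:7]=[CH:5]/c1cccc(OC(F)(F)F)c1>>C[N:7]1[CH:2]=[N:8][NH:6][C@H:5]1c1cccc(OC(F)(F)F)c1`: C2-N7 and N6-C5. Take nothing on trust and read the left side atom by atom. In `[CH:2]#[N+:8][NH-:6]` the chain runs C2, N8, N6: C2 carries one hydrogen and is drawn with a triple link to N8, N8 bears the formal positive charge, and N6 carries one hydrogen and the formal negative charge. In `C/[N:7]=[CH:5]/c1cccc(OC(F)(F)F)c1` N7 bears a methyl group and is drawn with a double link to C5, and C5 carries one hydrogen and a benzene ring with a trifluoromethoxy group meta to that carbon. On the right stands `C[N:7]1[CH:2]=[N:8][NH:6][C@H:5]1c1cccc(OC(F)(F)F)c1`. There C2 is joined to N7 and N6 to C5, so a ring of five atoms closes. C2-N8 is drawn double in that ring, and N7-C5 drops to a single bond. N8-N6 is drawn single on both sides, so the drawing says nothing about it.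

As drawn, from left to right, this step is a 1,3-dipolar cycloaddition of a nitrile imine to an imine.

The drawing names the two ends of the step and stops there. Every claim about the route has to come from calculation, so the terms of that calculation go down now. The level is B3LYP-D3(BJ)/def2-SVP in the gas phase, the energies are given in electronic energy and a barrier is counted from the complex of the two partners, unless something else is named. The bond orders are of Wiberg's kind, in the IAO basis.

How high does the energy stand at the transition state? The climb comes out as a 10.8 kcal/mol barrier above the complex of the two partners, in electronic energy at B3LYP-D3(BJ)/def2-SVP in the gas phase. Beside it stands an 11.6 kcal/mol barrier above the complex of the two partners, in electronic energy at ωB97M-V/def2-TZVP//B3LYP-D3(BJ)/def2-SVP in the gas phase. Where on the way does that transition state lie? The transition state comes at 19% of the stretch of the path in which the bonds change.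

Look at C2 and N7, then at N6 and C5. What do the two new links measure a little further on? Once 26% of the stretch of the path in which the bonds change lies behind, the electronic energy at B3LYP-D3(BJ)/def2-SVP in the gas phase has come to 9.7 kcal/mol above the complex of the two partners; C2-N7 measures 1.91 Å (bond order 0.49), N6-C5 measures 2.48 Å (0.18). Do C2-N7 and N6-C5 change together, or one after the other? Along the path C2-N7 changes before N6-C5. Where does each of them reach the middle of its change? C2-N7 is half changed at 29% of the stretch of the path in which the bonds change, and N6-C5 is half changed at 58% of that stretch.

And the same two bonds at the other edge of the stretch, what do they measure there? Once 99% of the stretch of the path in which the bonds change lies behind, the electronic energy at B3LYP-D3(BJ)/def2-SVP in the gas phase has come to 37.3 kcal/mol below the complex of the two partners; C2-N7 measures 1.42 Å (bond order 1.05), N6-C5 measures 1.49 Å (0.95). At 99% of that stretch the path is not yet at its end: the energy there lies 10.7 kcal/mol above the minimum at the product end of the path. The calculation gives a reaction energy of -48.0 kcal/mol between the minima at the two ends of the path, in electronic energy at B3LYP-D3(BJ)/def2-SVP in the gas phase.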